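What can be trusted before any calculation is the drawing, so begin there. In `c1ccc([N+:1](=[CH2:5])[O-:9])cc1`, N1 carries a phenyl group, the methylene end C5 and the oxygen O9, and the formal charges stand on N1 and O9. In `CS[C:2]#[C:8]C`, a triple bond joins C2 and C8: C2 bears the methylthio group and C8 bears a methyl group. Each end of the three-atom unit C5, N1, O9 can therefore meet either alkyne carbon, and the substituents tell the two alkyne carbons apart.

Two ways of joining the molecules have to be set down. One puts the methylthio-bearing carbon at oxygen: `c1ccc([N+:1](=[CH2:5])[O-:9])cc1.CS[C:2]#[C:8]C>>CS[C:2]1=[C:8](C)[CH2:5][N:1](c2ccccc2)[O:9]1`. Here C5-C8 and O9-C2 form. The other puts the methylthio-bearing carbon at carbon: `c1ccc([N+:1](=[CH2:5])[O-:9])cc1.CS[C:2]#[C:8]C>>CS[C:2]1=[C:8](C)[O:9][N:1](c2ccccc2)[CH2:5]1`. Here C5-C2 and O9-C8 form. Either way, each drawn product holds a ring of five atoms, with C2 and C8 joined by a double bond, and C5-N1 drops to a single bond. The drawing gives no height for either barrier. What has to be known is how high each saddle point stands and what it looks like.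

What can be argued from the structures alone? The forecaster reasoned that a sulfur lone pair would push electron density into the triple bond. It thought that the carbon remote from sulfur, C8, would then be the electron-rich end. That end should pair best with C5, which the forecaster judged to be the electrophilic terminus. O9 was thought to be the nucleophilic end and should seek C2. The forecaster reasoned that sulfur would stabilise developing positive character at C2. The forecaster argued that the reversed pairing would fight the polarisation imposed by sulfur. The forecaster expected that the methylthio-bearing carbon at oxygen path would have the lower barrier. It also guessed how wide that gap would be.

What follows is electronic energy at ωB97M-V/def2-TZVP on geometries from B3LYP-D3(BJ)/def2-SVP in the gas phase, with each barrier counted from the separated molecules, wherever nothing else is named. The blind forecast that the methylthio-bearing carbon at oxygen path would have the lower barrier does not hold: the barrier in electronic energy above the separated molecules at ωB97M-V/def2-TZVP//B3LYP-D3(BJ)/def2-SVP in the gas phase on the methylthio-bearing carbon at carbon path, 8.3 kcal/mol, is lower than that on the methylthio-bearing carbon at oxygen path, 11.0 kcal/mol. As to the width of the gap, the blind forecast of 3.0 kcal/mol for the gap by which the methylthio-bearing carbon at oxygen path would lie below the other, both barriers taken in electronic energy above the separated molecules at ωB97M-V/def2-TZVP//B3LYP-D3(BJ)/def2-SVP in the gas phase, came out 5.7 kcal/mol too large.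

A barrier alone says nothing of the geometry behind it, and a sceptic will want to see that geometry. At each saddle point the reacting atoms form a ring of five atoms, but how far apart do they still stand? On the path with the methylthio-bearing carbon at oxygen, the optimised structure has 2.17 Å for C5-C8 and 2.30 Å for O9-C2 at the transition state of the methylthio-bearing carbon at oxygen path. Its rival has 2.24 Å for C5-C2 and 2.18 Å for O9-C8 at the transition state of the methylthio-bearing carbon at carbon path.

Lengths need a second measure beside them, one that tells how much of each bond exists at that point: bond orders are Wiberg bond orders in the IAO basis, at B3LYP-D3(BJ)/def2-SVP. Where along the reaction do the two saddle points sit? The transition state is early in both paths. How much of the bond change has been made by then? The mean share of their change in bond order that the two forming bonds have made at the transition state of the methylthio-bearing carbon at carbon path, 28%, and that at the transition state of the methylthio-bearing carbon at oxygen path, 28%, are about the same. And how evenly do the two new bonds share that change on each path? The synchronicity at the transition state of the methylthio-bearing carbon at oxygen path, 0.81, is smaller than that at the transition state of the methylthio-bearing carbon at carbon path, 0.90.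

That leaves the energies to be set side by side. The barrier in electronic energy above the separated molecules at ωB97M-V/def2-TZVP//B3LYP-D3(BJ)/def2-SVP in the gas phase of the methylthio-bearing carbon at oxygen path lies 2.7 kcal/mol above that of the methylthio-bearing carbon at carbon path. In the calculation, the methylthio-bearing carbon at carbon path is favoured over the methylthio-bearing carbon at oxygen path, of the paths computed. What of the two products, measured against the same starting molecules? The reaction energy in electronic energy between the separate, relaxed molecules of the two sides at ωB97M-V/def2-TZVP//B3LYP-D3(BJ)/def2-SVP in the gas phase on the methylthio-bearing carbon at carbon path, -55.3 kcal/mol, is lower than that on the methylthio-bearing carbon at oxygen path, -53.3 kcal/mol. A sceptic then asks how far the gap hangs on the method. The barrier in electronic energy above the separated molecules at B3LYP-D3(BJ)/def2-SVP in the gas phase on the methylthio-bearing carbon at oxygen path, 5.2 kcal/mol, is higher than that on the methylthio-bearing carbon at carbon path, 3.5 kcal/mol.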